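Reading across `COC(=O)C[N+:7](=[CH2:8])[O-:9].C[C:5]([N+](=O)[O-])=[CH2:4]>>COC(=O)C[N:7]1[CH2:8][CH2:4][C@@:5](C)([N+](=O)[O-])[O:9]1`, the bonds to be made are C8-C4 and O9-C5, and no bond is drawn as broken outright. The step drawn here, read from left to right, is a 1,3-dipolar cycloaddition of a nitrone to an alkene. On the left stands the nitrone `[CH2:8]=[N+:7]([O-:9])CC(=O)OC`. Its reacting unit is three atoms long: the methylene carbon C8, double-bonded to N7, and O9, single-bonded to N7. As drawn, N7 carries the formal plus charge and O9 the formal minus charge. The third substituent on N7 is a methylene group leading to a methyl ester, and that chain stands outside the reacting atoms. The partner is the alkene `[CH2:4]=[C:5](C)[N+](=O)[O-]`, whose double bond joins C4 to C5. C4 is a bare methylene end with two hydrogens. C5 bears a methyl group and a nitro group, so both substituents of the alkene are on one carbon. The drawing pairs the ends in one way: C8 joins C4, and O9 joins C5, the carbon with the methyl and nitro groups. C8-N7 drops to a single bond, and C4-C5 drops to a single bond. N7-O9 is drawn single on both sides of the arrow. At the transition state the reacting atoms form a ring of five atoms, and its shape is exo. The product has a new ring of five atoms, made up of N7, C8, C4, C5 and O9. The formal charges on N7 and O9 are gone. C5 now bears four different groups: O9, C4, the methyl group and the nitro group, and the product is drawn as one configuration at that carbon. C8 and C4 are now two methylene groups side by side, and N7 keeps its ester chain. Both barriers are electronic energies in the gas phase, counted from the complex of the two partners, on geometries from B3LYP-D3(BJ)/def2-SVP. The two molecules first bind to a complex that lies 8.3 kcal/mol below them at B3LYP-D3(BJ)/def2-SVP; the saddle point lies above that complex and 0.1 kcal/mol below the separated molecules: hence the barriers here count from the complex. The depth of the complex is no sharp number here: in a double-zeta basis close partners borrow each other's basis functions, and that lowers both the complex and the transition state by a few kcal/mol against the separated molecules. Between B3LYP-D3(BJ)/def2-SVP and ωB97M-V/def2-TZVP this step's barrier moves by +3.9 kcal/mol: from 8.2 kcal/mol to 12.1 kcal/mol. Among the 386 steps of its class computed alike the median move is +2.8 kcal/mol; between +1.4 kcal/mol and +4.1 kcal/mol lie eight of ten: this step lies inside that span. What to allow for on a next step of this class computed alike: 1.4 kcal/mol around the barrier at B3LYP-D3(BJ)/def2-SVP with the class's median added, as in eight of ten or more of these steps. This step's own sum, 11.0 kcal/mol, misses its barrier at ωB97M-V/def2-TZVP by 1.1 kcal/mol: within the allowance; with nothing added the two barriers lie 3.9 kcal/mol apart; this step is itself among the 386 steps counted.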